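The methoxycarbonyl member: `COC(=O)c1ccccc1[C:4]1=[CH:7][C:1](=[O:6])[C:9](=[O:10])[O:5]1>>COC(=O)c1ccccc1[C:4]([CH:7]=[C:1]=[O:6])=[O:5].[C-:9]#[O+:10]`. The 1,3-dioxolan-2-yl member: `c1ccc([C:4]2=[CH:7][C:1](=[O:6])[C:9](=[O:10])[O:5]2)c(C2OCCO2)c1>>c1ccc([C:4]([CH:7]=[C:1]=[O:6])=[O:5])c(C2OCCO2)c1.[C-:9]#[O+:10]`.

The pair shown is made of two reactions of a single class: from left to right as drawn, a loss of carbon monoxide from a furan-2,3-dione to an alpha-oxoketene each time.

Same core in both reactions: the left-hand side is one molecule, a five-membered ring with one ring oxygen and two neighbouring carbonyl groups, and a benzene ring attached to it. Going round the ring: O5, C4, C7, C1, C9. C1 carries O6, C9 carries O10, C4 carries the benzene ring and C7 a hydrogen. The right-hand side is two molecules: carbon monoxide, made of C9 and O10, and an open chain that runs from the benzene ring through C4, which carries O5, to C7 and on to C1, with O6 at its end.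

Gone on the right-hand side: O5-C9 and C9-C1, the two bonds that held C9 in the ring. C7-C4 drops to a single bond, C1-C7 rises to a double bond, and O5-C4 rises to a double bond. C9-O10 is a double bond on the left-hand side and the triple bond of carbon monoxide on the right-hand side.

The one change between the reactions is the group on the benzene ring. The methoxycarbonyl member has a methyl ester there, attached through its carbonyl carbon; the 1,3-dioxolan-2-yl member has a five-membered ring with two oxygens, attached through the carbon between them. On both sides of each reaction this group stands on the ring carbon next to the one bonded to C4, three bonds from C4. It sits on no atom whose bonds change, and next to none.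

Reaction energies are ranked with their signs, the more negative being the lower, and not ranked at 1.0 kcal/mol or less apart; the structures of reactants and products were optimised once, in the gas phase, and both media use them; for both members the reaction energy is taken between the separate, relaxed molecules of the two sides, right-hand side less left-hand side; neither the kind of energy nor the level changes: each number is an electronic reaction energy at B3LYP-D3(BJ)/def2-SVP.

The reaction energies in the gas phase are 21.6 kcal/mol (the methoxycarbonyl member) and 22.1 kcal/mol (the 1,3-dioxolan-2-yl member): too close to call, the difference being 0.5 kcal/mol.

Taken in a conductor-like polarizable continuum model of acetonitrile, the reaction energy is 22.7 kcal/mol in the methoxycarbonyl member's case and 24.1 kcal/mol in the 1,3-dioxolan-2-yl member's; the difference comes to 1.4 kcal/mol, and the lower value belongs to the methoxycarbonyl member.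

Subtracting the methoxycarbonyl member's reaction energy from the 1,3-dioxolan-2-yl member's gives the energy of a formal exchange: the 1,3-dioxolan-2-yl member's reaction forwards, the methoxycarbonyl member's backwards.

The step from the gas phase to the conductor-like model of acetonitrile changes the reaction energy of the methoxycarbonyl member by +1.1 kcal/mol and that of the 1,3-dioxolan-2-yl member by +2.0 kcal/mol: the difference goes from +0.5 kcal/mol to +1.4 kcal/mol, a change of 0.9 kcal/mol.

For 341 pairs from 235 reactions of the class, this change of medium shifts a reaction energy by 1.7 kcal/mol and the difference within a pair by 0.4 kcal/mol, median sizes; in eight pairs out of ten the difference changes by at most 1.0 kcal/mol; ranking is possible in the gas phase for 196 pairs: in the conductor-like model of acetonitrile the ranking comes out the same in 185, opposite in 1, too close to call in 10; this pair was itself counted.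

If a further pair from the class is to be judged, take the difference in the conductor-like model of acetonitrile to be its value in the gas phase: within 1.0 kcal/mol of that value eight times out of ten; in 185 of the 196 ranked pairs the lower member stays the same; for a single reaction energy the median shift is 1.7 kcal/mol, two times the difference's 0.4 kcal/mol or more; whether the continuum model is right in itself, these counts do not say.

This pair's own difference changes by 0.9 kcal/mol between the two settings, within the rule's 1.0 kcal/mol; no ranking can be given in the gas phase; in the conductor-like model of acetonitrile the methoxycarbonyl member is the lower.

How often such an estimate holds was counted on some computed cases of the class; for further cases it may hold less often.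

With the geometries unchanged, a better level, ωB97M-V/def2-TZVP, gives gas-phase reaction energies of +14.4 kcal/mol for the methoxycarbonyl member and +14.4 kcal/mol for the 1,3-dioxolan-2-yl member.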